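The phenyl member: `C[C:6]#[N+:8][O-:2].CN(c1ccccc1)[C:9]#[N:7]>>CN(c1ccccc1)[c:9]1[o:2][n:8][c:6](C)[n:7]1`

The ethyl member: `C[C:6]#[N+:8][O-:2].CCN(C)[C:9]#[N:7]>>CCN(C)[c:9]1[o:2][n:8][c:6](C)[n:7]1`

One class holds both reactions shown: taken from left to right as drawn, either one is a 1,3-dipolar cycloaddition of a nitrile oxide to a cyano group.

Same in both members: the left-hand side holds one nitrile oxide, with a methyl on C6, C6 triple-bonded to N8 and O2 on N8, plus a cyano group, C9 triple-bonded to N7, with C9 on an amine nitrogen. The right-hand side of each member is a single molecule, built on a ring of five atoms running C9, O2, N8, C6, N7. Two bonds form, the same two in both members: C6-N7 and O2-C9. The two triple bonds are gone: C6-N8 and N7-C9 stand as ring bonds on the right-hand side, each a double bond in my drawing. The formal charges on N8 and O2 are gone too; the right-hand side carries none.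

Now the one change. The amine nitrogen bears a phenyl group in the phenyl member and an ethyl group in the ethyl member. That group stands on none of the atoms whose bonds change. It sits on the amine nitrogen, next to C9, on both sides of each reaction, and the carbon through which it is attached is two bonds from C9.

In the solvent model no structure is relaxed again: reactants and products stand as optimised in the gas phase; one definition serves both members: right-hand side less left-hand side, taken between the separate, relaxed molecules of the two sides; the level B3LYP-D3(BJ)/def2-SVP and electronic energy are common to the four reaction energies; which member has the lower, that is the more negative, reaction energy is said only for differences above 1.0 kcal/mol. In the gas phase the reaction energy of the phenyl member is -61.0 kcal/mol and that of the ethyl member -64.8 kcal/mol: a difference of 3.8 kcal/mol, and the ethyl member lies lower. For the reaction energy in a conductor-like polarizable continuum model of acetonitrile the calculation returns -55.8 kcal/mol for the phenyl member and -59.1 kcal/mol for the ethyl member: the ethyl member is lower in reaction energy by 3.3 kcal/mol. The difference, the ethyl member's reaction energy less the phenyl member's, is itself a reaction energy: that of a formal exchange, the ethyl member's reaction run forwards and the phenyl member's run backwards. As the medium changes, the phenyl member's reaction energy shifts by +5.2 kcal/mol, the ethyl member's by +5.7 kcal/mol; the difference reads -3.8 kcal/mol in the gas phase and -3.3 kcal/mol in the conductor-like model of acetonitrile and so changes by 0.5 kcal/mol. The count for this class covers 60 pairs built from 45 reactions: this change of medium shifts a reaction energy by 3.8 kcal/mol and the difference within a pair by 0.8 kcal/mol, median sizes; in eight pairs out of ten the difference changes by at most 1.1 kcal/mol; a lower member is named in the gas phase in 39 pairs; in the conductor-like model of acetonitrile that member stays lower in 35, gives way in none, and the call is too close in 4; that count includes this pair. If a further pair from the class is to be judged, the difference in the gas phase serves as the estimate in the conductor-like model of acetonitrile, to within 1.1 kcal/mol eight times out of ten; in 35 of the 39 ranked pairs the lower member stays the same; the 0.8 kcal/mol of a difference compares with 3.8 kcal/mol for a reaction energy on its own: at least double; what is measured is the change of medium, not the error of the continuum model. For this pair the rule is off by 0.5 kcal/mol, a miss within the 1.1 kcal/mol that covers eight pairs in ten; the ethyl member stays the lower member, in the gas phase and in the conductor-like model of acetonitrile.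

How often such an estimate holds was counted on some computed cases of the class; for further cases it may hold less often.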